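How much of the barrier to this cycloaddition hangs on the single group at the end of the azide?

Let us put both reactions on the board, `Clc1ccccc1[N:7]=[N+:8]=[N-:9].C[C:2](C)=[CH2:3]>>C[C:2]1(C)[N:7](c2ccccc2Cl)[N:8]=[N:9][CH2:3]1` and `C[N:7]=[N+:8]=[N-:9].C[C:2](C)=[CH2:3]>>C[N:7]1[N:8]=[N:9][CH2:3][C:2]1(C)C`. The alkene is the same in both, `[CH2:3]=[C:2](C)C`, with two methyl groups on C2 and a bare methylene end at C3. The azide chain runs N7, N8, N9, and the one thing we change stands on N7: a 2-chlorophenyl group in one member, a methyl group in the other. That places the change directly on a reacting atom, one that gains a bond. Reading the drawings, N7-C2 forms and N9-C3 forms, while C2-C3 drops to a single bond and N7-N8 drops to a single bond. The product ring has five atoms: N7, N8, N9, C3 and C2. The group on N7 stays outside that ring, attached to it.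

We have three questions on the board. How high is each barrier? Does the change of group show at N7-C2, the bond at its own atom, or at N9-C3, at the opposite end of the chain? And where does each reaction end?

We begin with the energies. The level is ωB97M-V/def2-TZVP//B3LYP-D3(BJ)/def2-SVP in the gas phase and the energies are given in electronic energy, unless something else is named; a barrier is counted from the separated molecules. Setting the two reactions side by side, going from the methyl member to the 2-chlorophenyl member lowers the barrier in electronic energy above the separated molecules at ωB97M-V/def2-TZVP//B3LYP-D3(BJ)/def2-SVP in the gas phase by 3.7 kcal/mol, from 21.1 kcal/mol to 17.4 kcal/mol.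

Now we turn to the two saddle points. The bond orders are of Wiberg's kind, in the IAO basis, at B3LYP-D3(BJ)/def2-SVP. In the calculation, the transition state is early in both members.

The group stands on N7. The bond to ask about next is N7-C2. The two members are about the same in the N7-C2 distance, the share of its change in bond order that N7-C2 has made and the share of its change in bond order that N9-C3 has made, all at the transition state.

We move along the chain to the other new bond, N9-C3. N9-C3 at the transition state of the methyl member, 2.12 Å, is longer than that bond at the transition state of the 2-chlorophenyl member, 2.08 Å.

Next we hold each member's two distances against each other. N9-C3 at the transition state of the methyl member, 2.12 Å, is shorter than N7-C2, 2.20 Å, and N9-C3 at the transition state of the 2-chlorophenyl member, 2.08 Å, is shorter than N7-C2, 2.23 Å.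

Where does each reaction end, once the ring has closed? The reaction energy in electronic energy between the separate, relaxed molecules of the two sides at ωB97M-V/def2-TZVP//B3LYP-D3(BJ)/def2-SVP in the gas phase for the methyl member, -31.1 kcal/mol, and that for the 2-chlorophenyl member, -30.5 kcal/mol, are about the same.

We take one last look at the two barriers on the board, and the barrier in electronic energy above the separated molecules at B3LYP-D3(BJ)/def2-SVP in the gas phase for the methyl member, 14.8 kcal/mol, is higher than that for the 2-chlorophenyl member, 11.6 kcal/mol.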